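`CC/[N:8]=[N+:9](\C)[N-:3]C(C)=O.C[CH:4]=[CH2:1]>>CC[N:8]1[N:9](C)[N:3](C(C)=O)[CH2:1][C@H:4]1C`

`CC(=O)[N-:3]/[N+:9](C)=[N:8]/C(F)(F)F.C[CH:4]=[CH2:1]>>CC(=O)[N:3]1[N:9](C)[N:8](C(F)(F)F)[C@@H:4](C)[CH2:1]1`

The pair shown is made of two reactions of a single class: from left to right as drawn, a 1,3-dipolar cycloaddition of an azimine to an alkene each time.

The ethyl member and the trifluoromethyl member share one alkene and one nitrogen backbone on the left-hand side. The alkene is propene, with the double bond C4-C1, the methyl group on C4 and C1 as the methylene end. The other molecule on the left-hand side holds a chain of three nitrogens, N8, N9 and N3: N8-N9 is a double bond, N9 bears a methyl group and the positive charge, and N3 bears an acetyl group and the negative charge. On the right-hand side of each reaction stands one neutral molecule, a saturated five-membered ring of N8, N9, N3, C1 and C4. The right-hand side has two bonds that the left-hand side has not: N8-C4 forms, and N3-C1 forms. N8-N9 drops to a single bond, C4-C1 drops to a single bond, and the two formal charges are gone. No bond breaks as drawn. The one group that is changed is the substituent on N8: an ethyl group in the ethyl member, a trifluoromethyl group in the trifluoromethyl member. On both sides it stands directly on N8, an atom whose bonds change: on the left-hand side at the end of the nitrogen chain, on the right-hand side on the ring nitrogen bonded to N9 and C4.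

A difference of 1.0 kcal/mol or less is too close to call; above that, the lower reaction energy is the more negative or less positive one; one definition serves both members: right-hand side less left-hand side, taken between the separate, relaxed molecules of the two sides; structures are not part of the comparison: reactants and products are those of B3LYP-D3(BJ)/def2-SVP, and so are the harmonic frequencies; the reaction energies compared come from the single level B3LYP-D3(BJ)/def2-SVP, for the gas phase; a molecule's zero-point-corrected energy takes in, beside the electronic energy, the energy that its harmonic vibrations keep at absolute zero. In electronic energy the reaction energy of the ethyl member is -49.0 kcal/mol and that of the trifluoromethyl member -50.3 kcal/mol; the two differ by 1.3 kcal/mol, with the trifluoromethyl member the lower. In the zero-point-corrected energy the ethyl member shows a reaction energy of -43.8 kcal/mol, the trifluoromethyl member one of -45.4 kcal/mol, so that the trifluoromethyl member lies 1.6 kcal/mol lower. On paper, the trifluoromethyl member's reaction forwards and the ethyl member's backwards add up to an exchange, whose energy is the trifluoromethyl member's reaction energy less the ethyl member's. The step from electronic energy to the zero-point-corrected energy changes the reaction energy of the ethyl member by +5.2 kcal/mol and that of the trifluoromethyl member by +4.9 kcal/mol; the difference was -1.3 kcal/mol and becomes -1.6 kcal/mol: a change of 0.3 kcal/mol. In this class, where 289 pairs of 214 reactions are counted, 0.2 kcal/mol is the median size of a difference's change, 4.7 kcal/mol that of a reaction energy's shift; in eight pairs out of ten the change is 0.5 kcal/mol or less; a lower member can be named in electronic energy in 224 pairs: in the zero-point-corrected energy the same member is lower in 217, the other in none, and the call is too close in 7; that count includes this pair. For a pair of the class that was not counted, take the difference in the zero-point-corrected energy to be its value in electronic energy: within 0.5 kcal/mol of that value eight times out of ten; the lower member stays the lower in 217 of 224 pairs that can be ranked; for a single reaction energy the median shift is 4.7 kcal/mol, two times the difference's 0.2 kcal/mol or more; the 0.5 kcal/mol reflects how the differences scatter, not how accurate the harmonic treatment is. For this pair the rule is off by 0.3 kcal/mol, a miss within the 0.5 kcal/mol that covers eight pairs in ten; in electronic energy as in the zero-point-corrected energy, the lower reaction energy belongs to the trifluoromethyl member.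

How often such an estimate holds was counted on some computed cases of the class; for further cases it may hold less often.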